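The reactant `C[c:8]1[c:4](N)[n:5][nH][c:2]1O` is a five-membered ring that holds two neighbouring nitrogen atoms and three carbon atoms. C2 carries a hydroxyl group and is bonded to the ring nitrogen that bears a hydrogen. C8 carries a methyl group and stands between C2 and C4. C4 carries an amino group and is bonded to N5, the ring nitrogen that bears no hydrogen. N5 in turn is bonded to that other ring nitrogen, so C2 and N5 are both neighbours of the same atom and have no bond to each other.

The product `C[C:8]1=[C:4](N)[N:5]2N[C:2]21O` keeps all these groups where they were. What is new is the link across the ring: C2-N5 forms. With the nitrogen between them, C2 and N5 now make up a ring of three atoms, and the remaining atoms C8 and C4 close a ring of four atoms with them, so the product is bicyclic. C2 has become a carbon with four single bonds, to the hydroxyl oxygen, to C8 and to both nitrogen atoms. Between C8 and C4 the product is drawn with a double bond, and N5 has three single bonds.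

This leaves several things open. How high is the climb to a product of this kind? Where on the way does the transition state lie? How long is C2-N5 there, and what does the bond look like at the product end of the path? Does the path pass through any stage in between?

Before the path is followed, two conventions are needed. For the energies, the level is B3LYP-D3(BJ)/def2-SVP in the gas phase and the energies are given in electronic energy, unless something else is named; a barrier is counted from the minimum at the reactant end of the path. For the bonds, by bond order is meant the Wiberg bond order in the IAO basis.

The question of stages comes first, since it tells how the path is to be read. According to the calculation, the path has a single stage.

Next comes the place of the saddle point, in which the reacting atoms C2 and N5 form the ring of three atoms with the bridging nitrogen. The calculation finds that the transition state lies at 33% of the stretch of the path in which the bonds change. On the other way of placing it, judged by how far the bond changes have come, the transition state is central.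

At this place the thing to look at is the distance across the ring between the carbon with the hydroxyl group and the bare nitrogen. There the calculation finds that 33% into the stretch of the path in which the bonds change, the electronic energy at B3LYP-D3(BJ)/def2-SVP in the gas phase stands at 85.3 kcal/mol above the minimum at the reactant end of the path; C2-N5 is 1.84 Å long (bond order 0.46).

How high is the climb, then? For the path itself the calculation gives a barrier in electronic energy above the minimum at the reactant end of the path at B3LYP-D3(BJ)/def2-SVP in the gas phase that comes to 85.3 kcal/mol. On the same geometries, the second method gives a barrier in electronic energy above the minimum at the reactant end of the path at ωB97M-V/def2-TZVP//B3LYP-D3(BJ)/def2-SVP in the gas phase that comes to 81.0 kcal/mol.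

Where does the new bond pass the midpoint of its change? In the calculation, C2-N5 reaches half of its change at 38% of the stretch of the path in which the bonds change.

What remains is the far end of the stretch, where the things to look at are again the new bond across the ring and the energy of the molecule. There the calculation finds that 98% into the stretch of the path in which the bonds change, the electronic energy at B3LYP-D3(BJ)/def2-SVP in the gas phase stands at 77.8 kcal/mol above the minimum at the reactant end of the path; C2-N5 is 1.53 Å long (bond order 0.82).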